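Look at what the two paths share, class: everything starts from one molecule, `O=[C:8]1[CH2:6]/[C:5](=C/Cc2ccccc2)[O:1]1`. Read it slowly. The ring as drawn has four atoms, three carbons and one oxygen. C8 carries a carbonyl oxygen and is bonded to O1 and to the methylene C6. C5 closes the ring between C6 and O1, and it has a double bond to a carbon outside the ring, from which a further methylene leads to a phenyl ring. Both paths take this ring apart, and both end in two separate molecules.

Where is the fork? It lies in which pair of ring bonds goes. Take the loss of a ketene, drawn as `O=[C:8]1[CH2:6]/[C:5](=C/Cc2ccccc2)[O:1]1>>O=[C:8]=[CH2:6].C(Cc1ccccc1)=[C:5]=[O:1]`. Here C6-C5 breaks and C8-O1 breaks. C6-C8 rises to a double bond and O1-C5 rises to a double bond. You are left with plain ketene from one side of the ring, and a ketene that keeps the phenyl chain from the other.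

Now take the loss of carbon dioxide, drawn as `O=[C:8]1[CH2:6]/[C:5](=C/Cc2ccccc2)[O:1]1>>O=[C:8]=[O:1].C(Cc1ccccc1)=[C:5]=[CH2:6]`. Here C6-C8 breaks and O1-C5 breaks. C6-C5 rises to a double bond and C8-O1 rises to a double bond. Look at the two lists side by side: the pair of bonds that one path breaks is the pair that the other path keeps. Each path cuts the ring across through two opposite bonds.

That leaves you with some open questions. How far have the breaking bonds come at each transition state? How high is each barrier? Which bond moves further on each path? And what does each pair of products come to?

Begin with the geometries. For the loss of a ketene, the optimised structure has lengths of 1.62 Å for C6-C5 and 2.42 Å for C8-O1 at the transition state of the loss of a ketene path. To put a measure on the progress of a bond, you need a definition: bond orders are Wiberg bond orders in the IAO basis, at B3LYP-D3(BJ)/def2-SVP. With that in hand, on average the two breaking bonds stand at 55% of their change in bond order at the transition state of the loss of a ketene path. Now ask the same of the other path. In the calculation, its saddle point has lengths of 1.76 Å for C6-C8 and 2.18 Å for O1-C5 at the transition state of the loss of carbon dioxide path. There, on average the two breaking bonds stand at 60% of their change in bond order.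

How high do these two saddle points lie? You need one convention to read the answer: the level is ωB97M-V/def2-TZVP//B3LYP-D3(BJ)/def2-SVP in the gas phase and the energies are given in electronic energy, unless something else is named; a barrier is counted from the reactant at its lowest located minimum. Put the two paths next to each other now: from the loss of a ketene path to the loss of carbon dioxide path the barrier in electronic energy above the reactant at its lowest located minimum at ωB97M-V/def2-TZVP//B3LYP-D3(BJ)/def2-SVP in the gas phase goes down by 1.1 kcal/mol, from 49.8 kcal/mol to 48.7 kcal/mol. Which way does that gap point? The loss of carbon dioxide path is favoured over the loss of a ketene path, of the paths computed.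

What, then, tells the two transition states apart? Start with how evenly the two bonds break on each path. The synchronicity at the transition state of the loss of carbon dioxide path, 0.65, is larger than that at the transition state of the loss of a ketene path, 0.46. Which bond has moved further on each path? At the transition state of the loss of a ketene path, C6-C5 is less advanced than C8-O1. On the other path, at the transition state of the loss of carbon dioxide path, C6-C8 is less advanced than O1-C5. Where do the saddle points stand along their paths? The transition state is central in both paths.

And what of the separated products? The reaction energy in electronic energy between the separate, relaxed molecules of the two sides at ωB97M-V/def2-TZVP//B3LYP-D3(BJ)/def2-SVP in the gas phase on the loss of a ketene path, 29.3 kcal/mol, is higher than that on the loss of carbon dioxide path, 1.9 kcal/mol. One further pair of barriers remains for you to weigh beside the gap you have already seen: the barrier in electronic energy above the reactant at its lowest located minimum at B3LYP-D3(BJ)/def2-SVP in the gas phase on the loss of carbon dioxide path, 44.3 kcal/mol, is lower than that on the loss of a ketene path, 48.3 kcal/mol.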